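The reactant `CC(C)(C=O)[c:8]1[n:1][s:4][c:2](=O)[o:6]1` is a five-membered ring with one side chain. The ring carbon C8 carries a quaternary carbon with two methyl groups and an aldehyde group. C2 stands between S4 and O6 and carries the exocyclic carbonyl oxygen, while N1 links C8 to S4. The step is drawn as `CC(C)(C=O)[c:8]1[n:1][s:4][c:2](=O)[o:6]1>>CC(C)(C=O)[C:8]#[N+:1][S-:4].O=[C:2]=[O:6]`. The step drawn here, read from left to right, is a loss of carbon dioxide from a 1,3,4-oxathiazol-2-one to a nitrile sulfide. As drawn, C8-O6 and S4-C2 break, which leaves the chain of C8, N1 and S4 on one side and carbon dioxide on the other.

The forecaster thought the departing fragment was preformed to a degree. It reasoned that the ring would lose its delocalisation before the pi bond between C8 and N1 and the carbon-oxygen double bonds were made. The barrier was expected to pay for that gap. The forecaster judged that the great stability of carbon dioxide would be offset by the high energy of the nitrile sulfide and by the lost delocalisation of the ring. It expected the step to end uphill in electronic energy.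

Energies are given in electronic energy at ωB97M-V/def2-TZVP//B3LYP-D3(BJ)/def2-SVP in the gas phase, unless something else is named, and a barrier is counted from the reactant at its lowest located minimum. For the step as drawn, the calculation finds a barrier of 40.0 kcal/mol in electronic energy above the reactant at its lowest located minimum at ωB97M-V/def2-TZVP//B3LYP-D3(BJ)/def2-SVP in the gas phase. The blind forecast of 33.0 kcal/mol for the barrier in electronic energy above the reactant at its lowest located minimum at ωB97M-V/def2-TZVP//B3LYP-D3(BJ)/def2-SVP in the gas phase lies 7.0 kcal/mol under the calculated value.

The same saddle point can be quoted in other kinds of energy. With zero-point energy it stands at a barrier of 38.0 kcal/mol in electronic energy with zero-point energy above the reactant at its lowest located minimum at ωB97M-V/def2-TZVP//B3LYP-D3(BJ)/def2-SVP in the gas phase. Enthalpy gives a barrier of 38.5 kcal/mol in enthalpy above the reactant at its lowest located minimum at ωB97M-V/def2-TZVP//B3LYP-D3(BJ)/def2-SVP in the gas phase. In harmonic free energy the step shows a barrier of 37.0 kcal/mol in free energy (harmonic, 1 atm) above the reactant at its lowest located minimum at ωB97M-V/def2-TZVP//B3LYP-D3(BJ)/def2-SVP in the gas phase. Going from electronic energy to free energy (harmonic, 1 atm) at B3LYP-D3(BJ)/def2-SVP in the gas phase lowers the barrier, counted from the reactant at its lowest located minimum, by 3.0 kcal/mol. Treating the low modes after Grimme gives a barrier of 37.3 kcal/mol in free energy (low modes after Grimme, 1 atm) above the reactant at its lowest located minimum at ωB97M-V/def2-TZVP//B3LYP-D3(BJ)/def2-SVP in the gas phase.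

A standard state is the reference concentration of dissolved species, or the reference pressure of a gas, to which a free energy is referred. On the molar standard state, the harmonic treatment gives a barrier of 37.0 kcal/mol in free energy (harmonic, 1 M) above the reactant at its lowest located minimum at ωB97M-V/def2-TZVP//B3LYP-D3(BJ)/def2-SVP in the gas phase. With the low modes after Grimme, the molar standard state gives a barrier of 37.3 kcal/mol in free energy (low modes after Grimme, 1 M) above the reactant at its lowest located minimum at ωB97M-V/def2-TZVP//B3LYP-D3(BJ)/def2-SVP in the gas phase.

The count also depends on where it starts. The minimum at the reactant end of the path is a starting point of its own. From there the calculation has a barrier of 39.5 kcal/mol in electronic energy above the minimum at the reactant end of the path at ωB97M-V/def2-TZVP//B3LYP-D3(BJ)/def2-SVP in the gas phase.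

Next comes where the step leads. The path carries a reaction energy of 17.6 kcal/mol in electronic energy between the minima at the two ends of the path at ωB97M-V/def2-TZVP//B3LYP-D3(BJ)/def2-SVP in the gas phase. The same two minima show a reaction energy of 9.4 kcal/mol in electronic energy between the minima at the two ends of the path at B3LYP-D3(BJ)/def2-SVP in the gas phase. The separated products stand at a reaction energy of 22.9 kcal/mol in electronic energy between the separate, relaxed molecules of the two sides at ωB97M-V/def2-TZVP//B3LYP-D3(BJ)/def2-SVP in the gas phase. The blind forecast of 6.0 kcal/mol for the reaction energy in electronic energy between the separate, relaxed molecules of the two sides at ωB97M-V/def2-TZVP//B3LYP-D3(BJ)/def2-SVP in the gas phase lies 16.9 kcal/mol under the calculated value.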